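Start with the molecule in front of you, `CC(C)=[C:9]1[O:4][C:3](=O)[C@H:2]1C(=O)C(F)(F)F`. What sits on the reacting atoms? C2 carries one hydrogen and a trifluoroacetyl group. C9 carries an isopropylidene group through an exocyclic double bond. C3 is a carbonyl carbon, and O4 joins it to C9. The lactone ring of this molecule has four atoms.

Here is the step as drawn: `CC(C)=[C:9]1[O:4][C:3](=O)[C@H:2]1C(=O)C(F)(F)F>>CC(C)=[C:9]=[CH:2]C(=O)C(F)(F)F.O=[C:3]=[O:4]`. As drawn, from left to right, this step is a loss of carbon dioxide from a 4-alkylidene beta-lactone to an allene. Which bonds change? Two bonds break, C2-C3 and O4-C9. C2-C9 rises to a double bond, and C3-O4 rises to a double bond in the carbon dioxide.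

How high should the climb be, going by the structures alone? The forecaster pictured a polar transition state with charge separated between C9 and C2. The forecaster mistakenly held that positive charge at C9 should spread over the isopropylidene double bond (the empty orbital of such a vinyl cation lies at right angles to that pi bond), and added that negative charge at C2 should spread into the trifluoroacetyl group. The forecaster reasoned that this help should bring the barrier beneath that of a bare four-membered lactone. Two sigma bonds of a rigid ring would still have to break, and that cost should remain in the barrier.

And the energy balance? Opening the four-membered ring should help the products, and so should forming carbon dioxide. The forecaster expected the new allene to gain from conjugation with the trifluoroacetyl carbonyl. Making an allene should cost something, and that should temper the gain. On balance the products should lie beneath the reactant.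

Now you need a convention for the numbers. Unless something else is named, an energy here is an electronic energy at ωB97M-V/def2-TZVP on geometries from B3LYP-D3(BJ)/def2-SVP in the gas phase, and a barrier is counted from the reactant at its lowest located minimum. For this step the calculation gives a barrier in electronic energy above the reactant at its lowest located minimum at ωB97M-V/def2-TZVP//B3LYP-D3(BJ)/def2-SVP in the gas phase that comes to 41.2 kcal/mol. The blind forecast of 31.0 kcal/mol for the barrier in electronic energy above the reactant at its lowest located minimum at ωB97M-V/def2-TZVP//B3LYP-D3(BJ)/def2-SVP in the gas phase was 10.2 kcal/mol too low.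

What about the other starting point, the minimum at the reactant end of the path? From there you count a barrier in electronic energy above the minimum at the reactant end of the path at ωB97M-V/def2-TZVP//B3LYP-D3(BJ)/def2-SVP in the gas phase that comes to 41.2 kcal/mol.

Next, keep the geometries and change the method. With the saddle point and the minima on both sides kept as optimised at B3LYP-D3(BJ)/def2-SVP, the barrier in electronic energy above the reactant at its lowest located minimum in the gas phase comes to 37.5 kcal/mol at B3LYP-D3(BJ)/def2-SVP, 41.9 kcal/mol at M06-2X/def2-TZVP, 39.8 kcal/mol at PBE0-D3(BJ)/def2-TZVP, 42.2 kcal/mol at ωB97X-D/def2-TZVP and 41.2 kcal/mol at ωB97M-V/def2-TZVP. How far does each one stand from the geometry's own level? Set against B3LYP-D3(BJ)/def2-SVP, M06-2X/def2-TZVP//B3LYP-D3(BJ)/def2-SVP raises the barrier, counted from the reactant at its lowest located minimum, by 4.4 kcal/mol, both in electronic energy in the gas phase. Set against B3LYP-D3(BJ)/def2-SVP, PBE0-D3(BJ)/def2-TZVP//B3LYP-D3(BJ)/def2-SVP raises the barrier, counted from the reactant at its lowest located minimum, by 2.3 kcal/mol, both in electronic energy in the gas phase. Set against B3LYP-D3(BJ)/def2-SVP, ωB97X-D/def2-TZVP//B3LYP-D3(BJ)/def2-SVP raises the barrier, counted from the reactant at its lowest located minimum, by 4.7 kcal/mol, both in electronic energy in the gas phase.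

Where does the step lead? The path has a reaction energy in electronic energy between the minima at the two ends of the path at ωB97M-V/def2-TZVP//B3LYP-D3(BJ)/def2-SVP in the gas phase that comes to -9.1 kcal/mol. The geometry's own level gives a reaction energy in electronic energy between the minima at the two ends of the path at B3LYP-D3(BJ)/def2-SVP in the gas phase that comes to -11.1 kcal/mol. The separated products show a reaction energy in electronic energy between the separate, relaxed molecules of the two sides at ωB97M-V/def2-TZVP//B3LYP-D3(BJ)/def2-SVP in the gas phase that comes to -6.3 kcal/mol. The blind forecast of -16.0 kcal/mol for the reaction energy in electronic energy between the separate, relaxed molecules of the two sides at ωB97M-V/def2-TZVP//B3LYP-D3(BJ)/def2-SVP in the gas phase was 9.7 kcal/mol too low.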